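`CC/[N:3]=[C:8](\C)[O:2][C:5](C)=O`

As drawn, N3 carries an ethyl group and C8 a methyl group in the reaction `CC/[N:3]=[C:8](\C)[O:2][C:5](C)=O>>CC[N:3]([C:8](C)=[O:2])[C:5](C)=O`. On the left, N3 is double-bonded to C8, and O2 bridges C8 and C5, the carbonyl carbon of an acetyl group. On the right, N3 carries two acetyl groups, one built on C8 and one on C5. N3-C5 forms and O2-C5 breaks in this step, while C8-O2 rises to a double bond and C8-N3 drops to a single bond. No atom enters or leaves. As drawn, from left to right, this step is a Mumm rearrangement.

From the structures, the product should lie clearly below the reactant. The forecaster reasoned that N3 would gain amide-type conjugation with both carbonyl groups. Some of that gain should be eaten by the two acetyl groups sharing N3. The forecaster pictured N3, C8, O2 and C5 as a small ring in the transition state. It reasoned that orbital alignment would be poor in that ring. It assumed that no solvent or acid would stabilize developing charge.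

The level is ωB97M-V/def2-TZVP//B3LYP-D3(BJ)/def2-SVP in the gas phase and the energies are given in electronic energy, unless something else is named; a barrier is counted from the reactant at its lowest located minimum. How high is the passage between the two structures? The calculation finds a 20.0 kcal/mol barrier in electronic energy above the reactant at its lowest located minimum at ωB97M-V/def2-TZVP//B3LYP-D3(BJ)/def2-SVP in the gas phase. The blind forecast of 30.0 kcal/mol for the barrier in electronic energy above the reactant at its lowest located minimum at ωB97M-V/def2-TZVP//B3LYP-D3(BJ)/def2-SVP in the gas phase lies 10.0 kcal/mol over the calculated value.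

The same saddle point carries other numbers once nuclear motion enters. The ladder of corrections starts with a 19.2 kcal/mol barrier in electronic energy with zero-point energy above the reactant at its lowest located minimum at ωB97M-V/def2-TZVP//B3LYP-D3(BJ)/def2-SVP in the gas phase. Its next rung is an 18.8 kcal/mol barrier in enthalpy above the reactant at its lowest located minimum at ωB97M-V/def2-TZVP//B3LYP-D3(BJ)/def2-SVP in the gas phase. Beyond that stands a 20.3 kcal/mol barrier in free energy (harmonic, 1 atm) above the reactant at its lowest located minimum at ωB97M-V/def2-TZVP//B3LYP-D3(BJ)/def2-SVP in the gas phase. A further rung is a 19.8 kcal/mol barrier in free energy (low modes after Grimme, 1 atm) above the reactant at its lowest located minimum at ωB97M-V/def2-TZVP//B3LYP-D3(BJ)/def2-SVP in the gas phase. The standard state of a free energy names the reference to which each species is referred: a fixed concentration for dissolved species, a fixed pressure for gases. With the other reference come a 20.3 kcal/mol barrier in free energy (harmonic, 1 M) above the reactant at its lowest located minimum at ωB97M-V/def2-TZVP//B3LYP-D3(BJ)/def2-SVP in the gas phase and a 19.8 kcal/mol barrier in free energy (low modes after Grimme, 1 M) above the reactant at its lowest located minimum at ωB97M-V/def2-TZVP//B3LYP-D3(BJ)/def2-SVP in the gas phase.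

Other methods can be applied to the same geometries. With the saddle point and the minima on both sides kept as optimised at B3LYP-D3(BJ)/def2-SVP, the barrier in electronic energy above the reactant at its lowest located minimum in the gas phase comes to 18.1 kcal/mol at B3LYP-D3(BJ)/def2-SVP, 18.5 kcal/mol at B3LYP-D3(BJ)/6-31G(d), 21.9 kcal/mol at M06-2X/6-311+G(d,p) and 20.0 kcal/mol at ωB97M-V/def2-TZVP. In one comparison, set against B3LYP-D3(BJ)/def2-SVP, B3LYP-D3(BJ)/6-31G(d)//B3LYP-D3(BJ)/def2-SVP moves the barrier, counted from the reactant at its lowest located minimum, by 0.4 kcal/mol, which counts as about the same, both in electronic energy in the gas phase. In the other, set against B3LYP-D3(BJ)/def2-SVP, M06-2X/6-311+G(d,p)//B3LYP-D3(BJ)/def2-SVP raises the barrier, counted from the reactant at its lowest located minimum, by 3.8 kcal/mol, both in electronic energy in the gas phase.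

Two solvents remain, each in two continuum models. Going from the gas phase to a conductor-like polarizable continuum model of acetonitrile at B3LYP-D3(BJ)/def2-SVP, in electronic energy, lowers the barrier, counted from the reactant at its lowest located minimum, by 1.2 kcal/mol, and going from the gas phase to the SMD (solvation model based on density) continuum model of acetonitrile at B3LYP-D3(BJ)/def2-SVP, in electronic energy, lowers the barrier, counted from the reactant at its lowest located minimum, by 1.7 kcal/mol. For the second solvent, going from the gas phase to a conductor-like polarizable continuum model of toluene at B3LYP-D3(BJ)/def2-SVP, in electronic energy, moves the barrier, counted from the reactant at its lowest located minimum, by 0.6 kcal/mol, which counts as about the same, and going from the gas phase to the SMD (solvation model based on density) continuum model of toluene at B3LYP-D3(BJ)/def2-SVP, in electronic energy, lowers the barrier, counted from the reactant at its lowest located minimum, by 1.7 kcal/mol.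

The step ends at the product. The path closes on a reaction energy in electronic energy between the minima at the two ends of the path at ωB97M-V/def2-TZVP//B3LYP-D3(BJ)/def2-SVP in the gas phase that comes to -19.1 kcal/mol. Alongside it stands a reaction energy in electronic energy between the minima at the two ends of the path at B3LYP-D3(BJ)/def2-SVP in the gas phase that comes to -21.1 kcal/mol. A third figure is a reaction energy in electronic energy between the separate, relaxed molecules of the two sides at ωB97M-V/def2-TZVP//B3LYP-D3(BJ)/def2-SVP in the gas phase that comes to -16.6 kcal/mol. The blind forecast of -13.0 kcal/mol for the reaction energy in electronic energy between the separate, relaxed molecules of the two sides at ωB97M-V/def2-TZVP//B3LYP-D3(BJ)/def2-SVP in the gas phase lies 3.6 kcal/mol over the calculated value.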